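`CCC[C:5]#[C:1][CH2:8][O:6][CH:2]=[CH2:7]`

C7-C5 has to be made and O6-C8 has to be broken, and that is the whole change to the skeleton in `CCC[C:5]#[C:1][CH2:8][O:6][CH:2]=[CH2:7]>>CCC[C:5]([CH2:7][CH:2]=[O:6])=[C:1]=[CH2:8]`. On the left stands an ether. O6 carries a vinyl group on one side, made of C2 and C7, and on the other side a methylene, C8, which leads to the alkyne carbons C1 and C5. C5 also carries a propyl group, and that group is a bystander here. Read along the chain, the atoms that matter run C7, C2, O6, C8, C1, C5. So the two ends of that stretch, C7 and C5, are the carbons that get joined, and O6-C8, the bond that goes, is its middle link.

Now I count what has to happen to the other links. C2-O6 rises to a double bond. That gives an aldehyde, with C2 as its carbon and O6 as its oxygen. C7-C2 drops to a single bond, and C7 ends up as a methylene between C2 and C5. C1-C5 drops to a double bond from the triple bond. C8-C1 rises to a double bond. That gives an allene, with C8 as its terminal methylene, C1 as its middle carbon and C5 at its other end. No hydrogen moves: C7 and C8 are methylene carbons on both sides of the arrow, and C2 keeps its one hydrogen. Nothing is lost and nothing is added, so the product has the same atoms as the reactant, and this is a plain rearrangement. What I want from the calculation is the price of doing all this in the same step. At the saddle point the reacting atoms form a ring of six atoms: C7, C2, O6, C8, C1 and C5.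

Energies are electronic, at B3LYP-D3(BJ)/def2-SVP; the barrier is counted from the minimum at the reactant end of the path; each number in a solvent rests on single points at the gas-phase geometries and is set against the gas phase; 0.5 kcal/mol or less counts as about the same. The calculation finds a barrier of 27.1 kcal/mol in the gas phase. The conductor-like model raises the barrier by 0.3 kcal/mol in acetonitrile and raises it by 0.2 kcal/mol in toluene: both count as about the same as in the gas phase. SMD raises the barrier by 0.6 kcal/mol in acetonitrile and raises it by 0.2 kcal/mol in toluene: the second counts as about the same as in the gas phase. For each solvent the two continuum models, the conductor-like one and SMD, give barriers within 0.5 kcal/mol of each other. By charge is meant the IAO charge. The labelled atoms are C7, C2 and O6 of the vinyl ether part and C8, C1 and C5 of the alkyne part, and at them C7-C5 forms, O6-C8 breaks, C2-O6 and C8-C1 rise to double bonds, C7-C2 drops to a single bond and C1-C5 drops to a double bond. At the transition state the labelled atoms bear 0.17 e more charge, signs aside, than at the reactant end of the path. In every 100 steps computed alike whose labelled atoms bear over 0.10 e more charge, signs aside, at the transition state, acetonitrile in the conductor-like model lowers the barrier in 71, raises it in 9 and leaves it about the same in 20: this step belongs to the 20 with about the same barrier; in SMD acetonitrile raises this step's barrier.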